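Student: Which bonds change in `[N:8]1(C)CCC[C@H](C1)COC(C(c1ccccc1)(C)c1ccccc1)=O.c1c(ccc(c1)[CH2:7][Br:5])F>>CC(C(=O)OC[C@@H]1CCC[N@+:8](C)([CH2:7]c2ccc(F)cc2)C1)(c1ccccc1)c1ccccc1.[Br-:5]`, how far have they changed at the saddle point, and how large is the barrier?

Tutor: Let us begin with the drawing. In the substrate, N8 is a ring nitrogen that carries a methyl group and two ring carbons. The ester group hangs from another ring carbon through a methylene group, and its acid part bears a methyl group and two phenyl rings. In the fluorobenzyl bromide, C7 is a methylene carbon between a benzene ring and Br5. A fluorine stands para to C7 on that ring. N8-C7 forms and C7-Br5 breaks. The drawing shows a displacement of halide from an alkyl halide by a tertiary amine.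

Now think forward from these structures. The forecaster reasoned that two neutral partners would give a separated cation and anion. It expected only their mutual attraction to stabilise that growing separation of charge, and it expected this to push the barrier up. It also expected the good leaving group and the benzene ring beside C7 to pull the barrier down. The forecaster expected C7-Br5 to be strongly stretched at the transition state because of ionic character there. The forecaster expected N8-C7 to be fairly advanced but longer than a normal ammonium bond. It reasoned that the benzylic carbon would tolerate a loose transition state and that the groups on N8 would hold the bond back.

Now for the calculation. For scale, it has C7-Br5 measuring 1.95 Å at the path's start and N8-C7 at 1.53 Å at the product end. The optimised saddle point has N8-C7 at 2.03 Å and C7-Br5 at 2.55 Å in the transition structure. On the forming bond, the forecast of 2.08 Å for N8-C7 is 0.05 Å longer than the calculated value. The guess of 2.55 Å for C7-Br5 is exactly the calculated value. The three reacting atoms N8, C7 and Br5 make an angle N8-C7-Br5 of 161° at the saddle point.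

How far have the bonds changed? GFN2-xTB provided both the charges and the Wiberg bond orders. The two bonds show an N8-C7 bond order of 0.32 in the transition structure and a C7-Br5 bond order of 0.48. Which partner gives electrons? The substrate has given up charge at the transition state, and the fluorobenzyl bromide has taken up charge at the transition state.

That leaves the height of the step. A neural network potential named OrbMol v2 gave the structures and energies. For this question, gas-phase free energy (low modes treated after Grimme, 1 atm and 298 K) is meant, measured from the two partners' complex, if nothing else is said. The step faces a 22.7 kcal/mol barrier. The blind forecast of 19.0 kcal/mol for the barrier lies 3.7 kcal/mol under the calculated value. A single starting conformer lies behind the barrier. The potential was built to copy ωB97M-V in def2-TZVPD.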